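`C[N+:8](=[CH2:2])[N-:3]C(=O)C(F)(F)F.Brc1ccc([C:5]#[CH:6])cc1`

On seeing the structures the forecaster thought that the trifluoroacetyl group on N3 would pull electron density out of the azomethine imine and leave it the electrophilic partner. The reaction as drawn is `C[N+:8](=[CH2:2])[N-:3]C(=O)C(F)(F)F.Brc1ccc([C:5]#[CH:6])cc1>>C[N:8]1[CH2:2][CH:6]=[C:5](c2ccc(Br)cc2)[N:3]1C(=O)C(F)(F)F`. As drawn, from left to right, this step is a 1,3-dipolar cycloaddition of an azomethine imine to an alkyne. Partner A is `[CH2:2]=[N+:8](C)[N-:3]C(=O)C(F)(F)F`, which bears C2, N3 and N8, and partner B is `[CH:6]#[C:5]c1ccc(Br)cc1`, which bears C5 and C6. In partner A, N8 carries a methyl group, a double bond to C2 and the formal positive charge, while N3 carries the trifluoroacetyl group and the formal negative charge. In partner B, C6 is the terminal alkyne carbon and C5 bears the bromophenyl ring. Two bonds form, C2-C6 and N3-C5. C2-N8 drops to a single bond, and C6-C5 goes from a triple to a double bond. The product is a five-membered ring.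

The forecaster reasoned that the empty orbital of partner A would meet the filled pi orbital of partner B. That filled orbital was thought to be polarized toward C6, and the empty orbital was thought to be concentrated on C2. The forecaster concluded that the C2-C6 contact should be the shorter of the two at the transition state. The forecaster expected N3-C5 to stay the longer contact, since N3 should be the less electrophilic terminus and C5 should be better at stabilizing partial charge left behind. For the energy, the forecaster reasoned that bending the linear alkyne would cost something, and it reasoned that contact between the aryl ring and partner A would pay back part of that cost. The forecaster judged the barrier from these two items. The forecaster argued that a strongly exothermic ring closure should put the transition state early, with both forming bonds still long and the alkyne only slightly bent.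

The energies come next. Unless something else is named, an energy here is an electronic energy at B3LYP-D3(BJ)/def2-TZVP on geometries from B3LYP-D3(BJ)/def2-SVP in the gas phase and a barrier is counted from the separated molecules. Between the two ends of the step the calculation places a -50.4 kcal/mol reaction energy between the separate, relaxed molecules of the two sides, in electronic energy at B3LYP-D3(BJ)/def2-TZVP//B3LYP-D3(BJ)/def2-SVP in the gas phase. What does reaching the saddle point cost each partner? The electronic distortion energy of partner B at B3LYP-D3(BJ)/def2-SVP in the gas phase, 7.8 kcal/mol, is smaller than that of partner A, 13.0 kcal/mol. Against these costs stands an electronic interaction energy of -16.3 kcal/mol between the two distorted partners at the transition state at B3LYP-D3(BJ)/def2-SVP in the gas phase. The 13.0 kcal/mol of electronic energy to distort partner A, the 7.8 kcal/mol of electronic energy to distort partner B and the electronic interaction energy of -16.3 kcal/mol between them add up to the barrier of 4.5 kcal/mol in electronic energy above the separated molecules at B3LYP-D3(BJ)/def2-SVP in the gas phase. How high is the climb with the wider basis? It comes out as an 8.9 kcal/mol barrier above the separated molecules, in electronic energy at B3LYP-D3(BJ)/def2-TZVP//B3LYP-D3(BJ)/def2-SVP in the gas phase. The blind forecast of 15.0 kcal/mol for the barrier in electronic energy above the separated molecules at B3LYP-D3(BJ)/def2-TZVP//B3LYP-D3(BJ)/def2-SVP in the gas phase turned out 6.1 kcal/mol too high.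

The frontier orbitals of the separated partners give a further pair of figures. The gap from the HOMO of partner B to the LUMO of partner A at B3LYP-D3(BJ)/def2-SVP, 4.2 eV, is smaller than the gap from the HOMO of partner A to the LUMO of partner B at B3LYP-D3(BJ)/def2-SVP, 5.4 eV.

The geometry of the saddle point is the next question. On the carbon side the optimised structure has C2-C6 measuring 2.08 Å at the transition state. The forecast of 2.15 Å for C2-C6 turned out 0.07 Å too long, which counts as a hit. On the nitrogen side the same structure has N3-C5 measuring 2.71 Å. The forecast of 2.45 Å for N3-C5 turned out 0.26 Å too short. For comparison, the finished ring has C2-C6 measuring 1.51 Å at the product end of the path and N3-C5 measuring 1.43 Å.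

Lengths alone leave open how much bonding exists at that point. Charges are IAO charges and bond orders are Wiberg bond orders in the IAO basis, at B3LYP-D3(BJ)/def2-SVP. The new contacts show a bond order of 0.38 for C2-C6 at the transition state and a bond order of 0.12 for N3-C5. The two old multiple bonds stand at a bond order of 1.41 for C2-N8 and a bond order of 2.47 for C6-C5. Partner B has given up 0.07 e of charge at the transition state, and partner A has taken up 0.07 e of charge at the transition state. C2-C6 has covered 37% of the way to its product bond order at the transition state, and N3-C5 has covered 11% of the way to its product bond order. The two forming bonds have made 24% of their change in bond order on average, and the structure carries a synchronicity of 0.47 at the transition state. Along the path C2-C6 changes before N3-C5. The path has a single stage. The blind forecast that the transition state would be early holds: this is an early transition state.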